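I start from the drawing and read the atoms one at a time. The step as drawn is `c1cc([C:9]#[N+:8][CH-:7][C:4]2=[C:2]([CH3:5])CCC2)ccn1>>c1cc(/[CH:9]=[N:8]/[CH:7]=[C:4]2/CCC[C:2]2=[CH2:5])ccn1`. C9 carries the pyridine ring and is triple-bonded to N8, which holds the formal positive charge. C7 links N8 to C4 and holds the formal negative charge. The ring without nitrogen has five atoms. C4 and C2 are its double-bonded pair. C2 carries the methyl carbon C5, and H5 is one of the hydrogens on C5.

The step drawn here, read from left to right, is a [1,6] shift of hydrogen from a methyl group, cis to the dipole on the far carbon of the vinyl group, to the nitrile carbon of a C-vinyl nitrile ylide, giving a 2-azatriene.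

I fix the bond changes now. H5 leaves C5 and lands on C9: H5-C5 breaks and H5-C9 forms. C5-C2 rises to a double bond. C4-C7 rises to a double bond too. C2-C4 drops to a single bond, and C9-N8 drops from a triple to a double bond. That settles what the drawing can tell me.

Now the open questions. How high is the barrier? Which number do I quote, given that one saddle point can carry several kinds of energy? And from which minimum do I count?

I pin down my convention: unless something else is named, an energy here is an electronic energy at ωB97M-V/def2-TZVP on geometries from B3LYP-D3(BJ)/def2-SVP in the gas phase and a barrier is counted from the reactant at its lowest located minimum. On that footing, the step needs a barrier that comes to 17.2 kcal/mol in electronic energy above the reactant at its lowest located minimum at ωB97M-V/def2-TZVP//B3LYP-D3(BJ)/def2-SVP in the gas phase.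

I add the vibrational terms one kind at a time. The first correction brings a barrier that comes to 15.2 kcal/mol in electronic energy with zero-point energy above the reactant at its lowest located minimum at ωB97M-V/def2-TZVP//B3LYP-D3(BJ)/def2-SVP in the gas phase. Next comes a barrier that comes to 14.2 kcal/mol in enthalpy above the reactant at its lowest located minimum at ωB97M-V/def2-TZVP//B3LYP-D3(BJ)/def2-SVP in the gas phase. I move on to free energy. The calculation arrives at a barrier that comes to 17.2 kcal/mol in free energy (harmonic, 1 atm) above the reactant at its lowest located minimum at ωB97M-V/def2-TZVP//B3LYP-D3(BJ)/def2-SVP in the gas phase. The other standard state gives a barrier that comes to 17.2 kcal/mol in free energy (harmonic, 1 M) above the reactant at its lowest located minimum at ωB97M-V/def2-TZVP//B3LYP-D3(BJ)/def2-SVP in the gas phase.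

Now I deal with the soft vibrations. The treatment of low modes after Grimme places each vibration's entropy between that of a harmonic oscillator and that of a free rotor, the softer the vibration the closer to the rotor, while zero-point energy and enthalpy stay harmonic. With that treatment I write down a barrier that comes to 16.6 kcal/mol in free energy (low modes after Grimme, 1 atm) above the reactant at its lowest located minimum at ωB97M-V/def2-TZVP//B3LYP-D3(BJ)/def2-SVP in the gas phase. Its counterpart is a barrier that comes to 16.6 kcal/mol in free energy (low modes after Grimme, 1 M) above the reactant at its lowest located minimum at ωB97M-V/def2-TZVP//B3LYP-D3(BJ)/def2-SVP in the gas phase.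

Next I check the zero of the count. One molecule reacts here, so I have no two partners to separate. The reactant end of the path has a minimum of its own, and I take it as a second starting point. From that point I read a barrier that comes to 14.6 kcal/mol in electronic energy above the minimum at the reactant end of the path at ωB97M-V/def2-TZVP//B3LYP-D3(BJ)/def2-SVP in the gas phase.

Where does the step lead? The step has a reaction energy of -24.5 kcal/mol in electronic energy between the minima at the two ends of the path at ωB97M-V/def2-TZVP//B3LYP-D3(BJ)/def2-SVP in the gas phase. It also has a reaction energy of -18.2 kcal/mol in electronic energy between the minima at the two ends of the path at B3LYP-D3(BJ)/def2-SVP in the gas phase.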